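How high is the barrier of the step `C[C:7](=[O:1])[SiH:3](C)C>>C[C:7][O:1][SiH:3](C)C`, and how does that number depend on its starting point, its level and its medium?

In the reactant, C7 carries a methyl group, the doubly bonded O1 and Si3, and Si3 carries two methyl groups and a hydrogen. In the product, C7 is divalent and bears the methyl group and O1, while O1 is bonded to Si3. Si3-O1 forms, Si3-C7 breaks, and C7-O1 drops to a single bond. The step drawn here, read from left to right, is a 1,2-shift of silicon from carbon to oxygen in an acylsilane.

The forecaster judged the new silicon-oxygen bond to be stronger than the silicon-carbon bond lost. It argued that the lost carbonyl pi bond and the new carbene centre would outweigh that gain, so the step should be clearly uphill. The forecaster pictured Si3 bridging C7 and O1 at the saddle point and expected silicon to tolerate that reasonably well. It reasoned that the barrier would have to lie above the product. It also thought that reorganizing the carbonyl before the new bond is made would add a further cost.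

Unless something else is named, barriers are counted from the reactant at its lowest located minimum and given in electronic energy, in the gas phase, at ωB97M-V/def2-TZVP//B3LYP-D3(BJ)/def2-SVP. The calculation gives a barrier that comes to 28.9 kcal/mol above the reactant at its lowest located minimum, in electronic energy at ωB97M-V/def2-TZVP//B3LYP-D3(BJ)/def2-SVP in the gas phase. The blind forecast of 32.0 kcal/mol for the barrier in electronic energy above the reactant at its lowest located minimum at ωB97M-V/def2-TZVP//B3LYP-D3(BJ)/def2-SVP in the gas phase proved 3.1 kcal/mol too high.

The path itself offers a second starting point, and from there the calculation reaches a barrier that comes to 28.7 kcal/mol above the minimum at the reactant end of the path, in electronic energy at ωB97M-V/def2-TZVP//B3LYP-D3(BJ)/def2-SVP in the gas phase.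

The next question concerns the level, with the geometries kept. The barrier in electronic energy above the reactant at its lowest located minimum in the gas phase, always with the saddle point and the minima on both sides as optimised at B3LYP-D3(BJ)/def2-SVP, comes to 35.6 kcal/mol at B3LYP-D3(BJ)/def2-SVP, 33.9 kcal/mol at B3LYP-D3(BJ)/6-31G(d), 33.5 kcal/mol at M06-2X/6-311+G(d,p), 32.3 kcal/mol at ωB97X-D/def2-TZVP and 28.9 kcal/mol at ωB97M-V/def2-TZVP. Set against the geometry's own level, from B3LYP-D3(BJ)/def2-SVP to B3LYP-D3(BJ)/6-31G(d)//B3LYP-D3(BJ)/def2-SVP the barrier, counted from the reactant at its lowest located minimum, falls by 1.7 kcal/mol; both barriers are in electronic energy in the gas phase. In the same comparison, from B3LYP-D3(BJ)/def2-SVP to M06-2X/6-311+G(d,p)//B3LYP-D3(BJ)/def2-SVP the barrier, counted from the reactant at its lowest located minimum, falls by 2.1 kcal/mol; both barriers are in electronic energy in the gas phase. Likewise, from B3LYP-D3(BJ)/def2-SVP to ωB97X-D/def2-TZVP//B3LYP-D3(BJ)/def2-SVP the barrier, counted from the reactant at its lowest located minimum, falls by 3.3 kcal/mol; both barriers are in electronic energy in the gas phase.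

Last comes the medium, where two continuum models were applied to each of two solvents. For the first solvent, at B3LYP-D3(BJ)/def2-SVP, in electronic energy, a conductor-like polarizable continuum model of acetonitrile in place of the gas phase moves the barrier, counted from the reactant at its lowest located minimum, by 1.0 kcal/mol: the two values count as about the same. With the second model, at B3LYP-D3(BJ)/def2-SVP, in electronic energy, the SMD (solvation model based on density) continuum model of acetonitrile in place of the gas phase moves the barrier, counted from the reactant at its lowest located minimum, by 0.6 kcal/mol: the two values count as about the same. Turning to the other solvent, at B3LYP-D3(BJ)/def2-SVP, in electronic energy, a conductor-like polarizable continuum model of toluene in place of the gas phase moves the barrier, counted from the reactant at its lowest located minimum, by 0.5 kcal/mol: the two values count as about the same. Finally, at B3LYP-D3(BJ)/def2-SVP, in electronic energy, the SMD (solvation model based on density) continuum model of toluene in place of the gas phase moves the barrier, counted from the reactant at its lowest located minimum, by 0.6 kcal/mol: the two values count as about the same.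

The step carries a 24.5 kcal/mol reaction energy between the reactant and the product, each at its lowest located minimum, in electronic energy at ωB97M-V/def2-TZVP//B3LYP-D3(BJ)/def2-SVP in the gas phase. The path carries a 24.3 kcal/mol reaction energy between the minima at the two ends of the path, in electronic energy at ωB97M-V/def2-TZVP//B3LYP-D3(BJ)/def2-SVP in the gas phase. The same path also carries a 30.3 kcal/mol reaction energy between the minima at the two ends of the path, in electronic energy at B3LYP-D3(BJ)/def2-SVP in the gas phase. The blind forecast of 22.0 kcal/mol for the reaction energy in electronic energy between the reactant and the product, each at its lowest located minimum at ωB97M-V/def2-TZVP//B3LYP-D3(BJ)/def2-SVP in the gas phase proved 2.5 kcal/mol too low.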